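`CS[C:2]([O:4][CH2:3][CH3:7])=[S:1]>>[CH2:7]=[CH2:3].CS[C:2](=[O:4])[SH:1]`

`CS[C:2](=[S:1])[O:4][CH:3](C)[CH3:7]>>CS[C:2]([SH:1])=[O:4].C[CH:3]=[CH2:7]`

Each of the two reactions drawn here, read from left to right, is a Chugaev elimination.

The single change between the two structures lies in the group on O4: the ethyl member carries an ethyl group there, the isopropyl member an isopropyl group, in which C3 bears a methyl group in place of a hydrogen. Each reactant is a methyl xanthate, with C2 bonded to the thione sulfur S1, to O4 and to a methylthio group. In both reactions the H7-S1 bond forms, and the H7-C7 and C3-O4 bonds break; S1, C2, O4, C3, C7 and H7 form a ring of six atoms at the transition state. C3-C7 rises to a double bond, C2-O4 rises to a double bond, and C2-S1 drops to a single bond. The methyl group that marks the change stands directly on C3, an atom that loses its bond to O4. The alkene product is ethene from the ethyl member and propene from the isopropyl member; the other product, common to both, is the thioacid in which C2 bears the methylthio group, the carbonyl oxygen O4 and the thiol sulfur S1.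

One set of geometries, from B3LYP-D3(BJ)/def2-SVP, serves both kinds of energy, and the harmonic frequencies come from there too; every barrier below is computed at B3LYP-D3(BJ)/def2-SVP in the gas phase; both members' barriers are counted from the reactant at its lowest located minimum; a gap is called only where it is larger than 1.0 kcal/mol; 298.15 K and 1 atm, ideal gas, are the conditions of the free energies. In electronic energy the barrier is 40.0 kcal/mol for the ethyl member and 36.5 kcal/mol for the isopropyl member: the two lie 3.5 kcal/mol apart, and the isopropyl member has the lower barrier. The ethyl member comes to a barrier of 34.9 kcal/mol in free energy, the isopropyl member to one of 31.4 kcal/mol; between the two lies a gap of 3.5 kcal/mol, the isopropyl member being the lower. Between electronic energy and free energy the two barriers move by -5.1 kcal/mol (the ethyl member) and -5.1 kcal/mol (the isopropyl member); the gap, the isopropyl member's barrier less the ethyl member's, stays at -3.5 kcal/mol: unchanged to the tenth. With 124 pairs of 141 reactions of this class counted, the same change of the kind of energy moves a barrier by 5.1 kcal/mol in the median and a pair's gap by 0.7 kcal/mol, sizes without sign; eight of ten gaps move by 1.4 kcal/mol or less; 86 of the pairs have a gap that is called in electronic energy: in free energy the order is kept in 70 of these, turned round in none and too close to call in 16; this pair is one of those counted. Where a further pair of the class comes in, carry the gap over from electronic energy to free energy unchanged and allow 1.4 kcal/mol, which covers eight cases of ten; a single barrier is another matter: its median move, 5.1 kcal/mol, is at least twice the gap's, 0.7 kcal/mol; what is counted is what the change of the kind of energy does to a pair's gap, not the error of the harmonic treatment. The gap of this pair moves by 0.0 kcal/mol, which lies within the 1.4 kcal/mol that covers eight cases of ten; the order of the two holds, with the isopropyl member the lower in electronic energy as in free energy.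

How often such an estimate holds was counted on some computed cases of the class; for further cases it may hold less often.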